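The question is which bonds of the reactant are gone and which are new on the product side of the step `O=[C:4]1[O:1][CH2:3][C@H:2]1c1ccccn1>>O=[C:4]=[O:1].c1ccc([CH:2]=[CH2:3])nc1`. C2 carries one hydrogen and a pyridine ring, joined through the ring carbon next to the ring nitrogen; C3 is a methylene carbon; C4 carries a carbonyl oxygen outside the lactone ring. The step drawn here, read from left to right, is a loss of carbon dioxide from a beta-lactone ([2+2] cycloreversion to an alkene). The lactone ring of the reactant, `O=[C:4]1[O:1][CH2:3][C@H:2]1c1ccccn1`, has four atoms. Its atoms are bonded in the sequence C2, C3, O1, C4 and back to C2. C2 is drawn as a stereocentre with a defined configuration. On the product side stand two separate molecules. One is carbon dioxide, `O=[C:4]=[O:1]`, in which C4 holds O1 and the former carbonyl oxygen by double bonds. The other is `[CH2:3]=[CH:2]c1ccccn1`, a pyridine bearing a vinyl group: C2 is the vinyl carbon bonded to the pyridine ring, and C3 is the terminal methylene carbon. C2-C4 breaks, and C3-O1 breaks. C2-C3 rises to a double bond, and O1-C4 rises to a double bond.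

The comparison is of electronic energies in the gas phase; one set of geometries, optimised at B3LYP-D3(BJ)/def2-SVP, serves both levels; each reaction energy is taken between the separate, relaxed molecules of the two sides. For this step the calculation gives a reaction energy of -12.9 kcal/mol at M06-2X/def2-TZVP and of -11.4 kcal/mol at ωB97M-V/def2-TZVP; the shift is +1.5 kcal/mol. Within the class, over 172 counted steps, the shift has its median at +1.9 kcal/mol; +1.2 kcal/mol to +2.3 kcal/mol holds eight of ten; this step is among those counted and lies inside that span. Given a further step of the class, add 1.9 kcal/mol to the value at M06-2X/def2-TZVP, and the result estimates that step's reaction energy at ωB97M-V/def2-TZVP, with a margin of 0.7 kcal/mol, as far as that span reaches from the median; such a margin covers the move from one level to the other and says nothing of the error left at the second. Applied to this step, the rule turns -12.9 kcal/mol into -11.0 kcal/mol (plus 1.9 kcal/mol), where ωB97M-V/def2-TZVP gives -11.4 kcal/mol, 0.4 kcal/mol away, inside the margin.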